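`O=[C:7]1[CH:1]=[C:4](Cl)[C@@H:9]1F`

A: Start with what hangs on the ring. Fluorine and a hydrogen sit on C9, chlorine sits on C4, the carbonyl oxygen sits on C7, and C1 carries a hydrogen.

B: How are those four carbons linked?

A: The reactant has a four-membered ring. C7 is joined to C1 and to C9, C4 is joined to C1 and to C9, and the drawn double bond lies between C1 and C4. The whole step as drawn is `O=[C:7]1[CH:1]=[C:4](Cl)[C@@H:9]1F>>O=[C:7]=[CH:1]/[C:4](Cl)=[CH:9]\F`.

B: So what must change between the two sides?

A: One bond breaks, C7-C9. C7-C1 rises to a double bond, C4-C9 rises to a double bond, and C1-C4 drops to a single bond. The carbon-fluorine and carbon-chlorine bonds stay as they are. On the right side, the fluorine stands cis to C1 across the double bond between C4 and C9.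

A: The step drawn here, read from left to right, is an electrocyclic ring opening of a cyclobutenone to a vinylketene.

B: Then fluorine sits on an end of the bond that breaks, and chlorine sits on neither end. What would one expect from the structures alone?

A: The forecaster reasoned that the fluorine would turn inward as the ring opens. It argued, mistakenly, that an inward turn should suit so electronegative a substituent, and it wrongly thought that the lone pairs would avoid the filled end of the breaking bond; fluorine in fact prefers to turn outward, since an inward turn pushes its lone pairs against the filled orbital of that bond. The chlorine on C4 should have only a small effect. The forecaster reasoned that the carbonyl at C7 should help by accepting density from the breaking bond.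

B: And the height of the barrier?

A: The forecaster expected a barrier somewhat below that of an unsubstituted cyclobutenone.

B: What about the place of the transition state, and the course of the path?

A: The forecaster judged the two ends to lie close in energy, with the right side slightly downhill, and it reasoned that this should place the transition state near the middle. It expected a single saddle with no intermediate, and so it guessed a path in one stage.

B: Let us go to the calculation. What are the terms?

A: Energies are given in electronic energy at B3LYP-D3(BJ)/def2-SVP in the gas phase, unless something else is named, and a barrier is counted from the minimum at the reactant end of the path. Bond orders are Wiberg bond orders in the IAO basis.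

B: What is there to look at on the way up?

A: The bond to watch is C7-C9, the one that breaks. At 49% of the stretch of the path in which the bonds change the electronic energy at B3LYP-D3(BJ)/def2-SVP in the gas phase is 30.6 kcal/mol above the minimum at the reactant end of the path, with C7-C9 at 2.07 Å (bond order 0.45).

B: Where does that bond stand in its own change?

A: C7-C9 reaches half of its change at 47% of the stretch of the path in which the bonds change.

B: And where does the saddle point lie?

A: The transition state lies at 55% of that stretch. The blind forecast that the transition state would be central holds: judged by how far the bond changes have come, the transition state is central.

B: How high is that pass?

A: The calculation gives a barrier in electronic energy above the minimum at the reactant end of the path at B3LYP-D3(BJ)/def2-SVP in the gas phase that comes to 31.0 kcal/mol. Beside it stands a barrier in electronic energy above the minimum at the reactant end of the path at ωB97M-V/def2-TZVP//B3LYP-D3(BJ)/def2-SVP in the gas phase that comes to 35.2 kcal/mol.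

B: Now the height.

A: The blind forecast of 24.0 kcal/mol for the barrier in electronic energy above the minimum at the reactant end of the path at B3LYP-D3(BJ)/def2-SVP in the gas phase came out 7.0 kcal/mol too low.

B: And the shape of the path as a whole?

A: The blind forecast that the path would run in one stage holds: along the path the bonds change in one stage.

B: What is there to see on the far side of the pass?

A: Stay with the same bond, C7-C9, as the ketene carbon C7 parts from C9. At 93% of the stretch of the path in which the bonds change the electronic energy at B3LYP-D3(BJ)/def2-SVP in the gas phase is 19.6 kcal/mol above the minimum at the reactant end of the path, with C7-C9 at 2.45 Å (bond order 0.12). The point at 93% of that stretch is not the path's end: its energy stands 23.7 kcal/mol above the minimum at the product end of the path. The step as a whole has a reaction energy in electronic energy between the minima at the two ends of the path at B3LYP-D3(BJ)/def2-SVP in the gas phase that comes to -4.1 kcal/mol.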